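What happens in `CC[N+:6](=[CH2:2])[O-:4].N#C/[CH:7]=[CH:8]\C#N>>CC[N:6]1[CH2:2][C@H:7](C#N)[C@H:8](C#N)[O:4]1`, how high is its barrier, and how does a blind forecast made from the structures alone compare with the calculation?

The forecaster pictured C2 as an open methylene end with strong nucleophilic character, probably wrongly, since such a carbon is normally the electrophilic end. It pictured O4 as the electron-rich end of the same molecule.

Before we follow that thought any further, let us name what we are looking at. The step drawn here, read from left to right, is a 1,3-dipolar cycloaddition of a nitrone to an alkene. To keep the two molecules apart, partner A is `[CH2:2]=[N+:6]([O-:4])CC`, which bears C2, O4 and N6, and partner B is `N#C/[CH:7]=[CH:8]\C#N`, which bears C7 and C8. Partner A carries a formal positive charge on N6 and a formal negative charge on O4, and an ethyl group sits on N6. Partner B has a double bond between C7 and C8, with one cyano group on each of those carbons. The product on the right of the arrow is a ring of five atoms, with nitrogen bonded to oxygen. Two bonds form, C2-C7 and O4-C8. C2-N6 drops to a single bond, and C7-C8 drops to a single bond.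

Now back to the forecaster. It reasoned that the two cyano groups would lower the frontier orbitals of partner B. It expected the occupied orbital of partner A to donate into the empty orbital of partner B. The forecaster reasoned that a cyano group on each of C7 and C8 would leave a small bias between them. It still expected the two forming bonds to be unequal. The forecaster argued that C2-C7 should be the shorter bond, since it mistook C2 for the nucleophilic end, which in a nitrone is the oxygen. It expected O4-C8 to lag behind, since on that mistaken premise bonding from oxygen to an electron-poor carbon should trail in a step of this kind. The forecaster reasoned that an electron-poor partner B should react quickly with partner A, and it inferred a barrier to match. The forecaster concluded that the transition state would be early, since both forming bonds should still be well stretched.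

Let us now open the calculation and take things in a sensible order: geometry, then energy, then charges, and finally the bond orders. The path has a single stage, so there is one saddle point to examine.

Begin with the carbon-carbon contact, where the optimised structure has C2-C7 measuring 2.11 Å at the transition state. The forecast of 2.15 Å for C2-C7 proved 0.04 Å too long, which counts as a hit. Now look across the ring to the other new bond: the saddle point has O4-C8 measuring 2.04 Å. The forecast of 2.35 Å for O4-C8 proved 0.31 Å too long. The guess that C2-C7 would be the shorter of the two forming bonds does not hold. For scale, the product has C2-C7 measuring 1.55 Å at the product end of the path and O4-C8 measuring 1.42 Å.

Next come the energies, and you need the convention in hand before reading them: here the level is ωB97M-V/def2-TZVP//B3LYP-D3(BJ)/def2-SVP in the gas phase, energies are told in free energy (harmonic, 1 M) and a barrier is measured from the complex of the two partners, save where something else is named. The transition state computed for this step is the exo one; the endo one lies lower in energy. A useful way to see the cost of reaching the saddle point is to split it into what each molecule pays and what the pair gets back. The electronic distortion energy of partner A at B3LYP-D3(BJ)/def2-SVP in the gas phase, 17.3 kcal/mol, is larger than that of partner B, 11.8 kcal/mol. Against that cost stands an electronic interaction energy of -25.5 kcal/mol between the two distorted partners at the transition state at B3LYP-D3(BJ)/def2-SVP in the gas phase. The 17.3 kcal/mol of electronic energy to distort partner A, the 11.8 kcal/mol of electronic energy to distort partner B and the electronic interaction energy of -25.5 kcal/mol between them add up to the barrier of 3.6 kcal/mol in electronic energy above the separated molecules at B3LYP-D3(BJ)/def2-SVP in the gas phase. The height to hold in mind for this step comes out as an 18.8 kcal/mol barrier at ωB97M-V/def2-TZVP//B3LYP-D3(BJ)/def2-SVP in the gas phase, in free energy (harmonic, 1 M), above the complex of the two partners. The blind forecast of 14.0 kcal/mol for the barrier in free energy (harmonic, 1 M) above the complex of the two partners at ωB97M-V/def2-TZVP//B3LYP-D3(BJ)/def2-SVP in the gas phase proved 4.8 kcal/mol too low. The whole step comes with a -15.0 kcal/mol reaction energy at ωB97M-V/def2-TZVP//B3LYP-D3(BJ)/def2-SVP in the gas phase, in free energy (harmonic, 1 M), between the minima at the two ends of the path.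

You may also ask where the electrons are at the saddle point. One convention comes first: charges are IAO charges and bond orders are Wiberg bond orders in the IAO basis, at B3LYP-D3(BJ)/def2-SVP. Between the two molecules, partner A has given up 0.15 e of charge at the transition state, and partner B has taken up 0.15 e of charge at the transition state. Atom by atom, partner A carries O4 with a charge of -0.53 e at the reactant end of the path and O4 with a charge of -0.38 e at the transition state. At its carbon end it carries C2 with a charge of -0.23 e at the reactant end of the path and C2 with a charge of -0.16 e at the transition state. Partner B carries C7 with a charge of -0.16 e at the reactant end of the path and C7 with a charge of -0.21 e at the transition state. Beside that atom stands C8 with a charge of -0.10 e at the reactant end of the path and C8 with a charge of -0.10 e at the transition state.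

The remaining question is how far the bonds have come. The bond order of C2-C7 at the transition state, 0.44, and that of O4-C8, 0.40, are about the same. Within the old framework, the calculation has C2-N6 with a bond order of 1.35 at the transition state, C7-C8 with a bond order of 1.34 and N6-O4 with a bond order of 1.23. Measured between the two ends of the path, C2-C7 stands at 45% of its change in bond order, and O4-C8 stands at 40% of its change in bond order. On average the two forming bonds stand at 43% of their change in bond order. That brings us to the position of the saddle point along the path. The blind forecast that the transition state would be early does not hold: the saddle point is central.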